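Acetyl member: `CC(=O)[C:9]1=[CH:6][C@H:1](c2ccccc2)[S:2](=O)(=O)[CH2:5]1>>CC(=O)[C:9](/[CH:6]=[CH:1]/c1ccccc1)=[CH2:5].O=[S:2]=O`

Formyl member: `O=C[C:9]1=[CH:6][C@@H:1](c2ccccc2)[S:2](=O)(=O)[CH2:5]1>>O=C[C:9](/[CH:6]=[CH:1]/c1ccccc1)=[CH2:5].O=[S:2]=O`

Read from left to right, both reactions drawn here are of one class: each is a cheletropic loss of sulfur dioxide from a 3-sulfolene to a diene.

The ring stays the same in both reactions: five atoms, joined in the order C1, S2, C5, C9, C6 and back to C1, with a double bond between C6 and C9. S2 is the sulfone sulfur and carries two oxygens. C5 is a methylene carbon, and C1 carries one hydrogen and a phenyl ring. The bond changes are also shared. Two bonds break, C1-S2 and C5-S2, and S2 leaves with both its oxygens as sulfur dioxide. No new bond forms between atoms that were apart. In the carbon chain left behind, C6-C9 drops to a single bond. C1-C6 rises to a double bond. C9-C5 rises to a double bond.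

What differs is the group on C9: an acetyl group in the acetyl member, a formyl group in the formyl member. C9 is a ring carbon of the original double bond and has no bond to S2. It keeps its three neighbours, C5, C6 and the carbonyl carbon of the group. So the group sits on a carbon whose bonds change in order only, right next to C5, whose bond to S2 breaks.

The organic product in each case is an open-chain diene: a methylene end at C5, the group still on C9, and phenyl on C1, with the C1-C6 double bond drawn trans. The acetyl member gives a ketone, the formyl member an aldehyde.

The numbers compared are electronic energies at B3LYP-D3(BJ)/def2-SVP; two barriers that lie 1.0 kcal/mol or less apart count as too close to call; one set of geometries, from the gas phase, serves both media; the two barriers have the same kind of zero: the reactant at its lowest located minimum.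

For the acetyl member the barrier in the gas phase is 14.1 kcal/mol, for the formyl member it is 15.7 kcal/mol, a gap of 1.6 kcal/mol with the acetyl member as the lower.

In a conductor-like polarizable continuum model of acetonitrile the calculation gives 15.3 kcal/mol for the acetyl member and 16.8 kcal/mol for the formyl member; the gap is 1.5 kcal/mol, and the lower barrier is the acetyl member's.

The change from the gas phase to the conductor-like model of acetonitrile moves the acetyl member's barrier by +1.2 kcal/mol and the formyl member's by +1.1 kcal/mol; taken as the formyl member's barrier less the acetyl member's, the gap is +1.6 kcal/mol in the gas phase and +1.5 kcal/mol in the conductor-like model of acetonitrile, a move of 0.1 kcal/mol.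

Among 438 counted pairs that 294 reactions of the class form, barriers move by 0.9 kcal/mol in the median, gaps by 0.7 kcal/mol, each taken without its sign; in eight of ten pairs the gap moves by 1.4 kcal/mol at most; the order that is called in the gas phase, in 266 pairs, stands in the conductor-like model of acetonitrile in 214, is turned round in 1 and is too close to call in 51; this pair is among those counted.

As for a further pair of this class, the gap in the gas phase stands for the gap in the conductor-like model of acetonitrile, give or take 1.4 kcal/mol in eight cases of ten; the barriers themselves move somewhat further: 0.9 kcal/mol in the median against 0.7 kcal/mol, less than twice as far; the 1.4 kcal/mol comes from the spread of the gaps' moves and says nothing of the error of the continuum model.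

Here the gap moves by 0.1 kcal/mol, which is within the allowance of 1.4 kcal/mol; the order of the two holds, with the acetyl member the lower in the gas phase as in the conductor-like model of acetonitrile.

How often such an estimate holds was counted on some computed cases of the class; for further cases it may hold less often.

B3LYP-D3(BJ)/def2-SVP puts the gas-phase barriers too low: on the same geometries ωB97M-V/def2-TZVP gives 28.0 kcal/mol for the acetyl member and 29.9 kcal/mol for the formyl member.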